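How high is the barrier for this step, and how far does the number differ from one level of theory to the next?

Let us begin with the drawing: `CN(C)C(=O)[C:1]1=[CH:6][CH:5]=[CH:4][CH2:10][CH2:13]1.[CH:8]#[CH:11]>>CN(C)C(=O)[c:1]1[cH:6][cH:5][cH:4][cH:10][cH:13]1.[CH2:8]=[CH2:11]`. On the left stands a ring of six carbons with a dimethylamide group on C1. C1 is bonded to C13, and C13 is bonded to C10. These two neighbouring ring carbons are the ones that give up hydrogens: H13 comes from C13 and H10 from C10. C13 therefore stands next to the carbon that bears the dimethylamide group, while C10 stands next to C4, which has a double bond to C5. The other molecule is a bare alkyne, with one hydrogen on C8 and one on C11 and no substituent on either. Reading both sides, H10-C10 and C13-H13 break, while H10-C8 and H13-C11 form. C8-C11 drops to a double bond.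

The step drawn here, read from left to right, is a transfer of two hydrogens from a cyclohexadiene to an alkyne, drawn as one step.

The saddle point and the minima on both sides were optimised at B3LYP-D3(BJ)/def2-SVP in the gas phase, and every other level here is a single point on those structures. Two questions are open. How high is the barrier at each level? And how far does each of those numbers lie from the one at the geometry's own level?

The setting, unless another is named: electronic energy, B3LYP-D3(BJ)/def2-SVP, the gas phase, with a barrier measured from the separated molecules. The step faces a barrier that comes to 20.7 kcal/mol in electronic energy above the separated molecules at B3LYP-D3(BJ)/def2-SVP in the gas phase. Next in the row, the ring and the alkyne meet a barrier that comes to 25.6 kcal/mol in electronic energy above the separated molecules at B3LYP/def2-SVP//B3LYP-D3(BJ)/def2-SVP in the gas phase. A third level assigns the step a barrier that comes to 31.1 kcal/mol in electronic energy above the separated molecules at M06-2X/6-311+G(d,p)//B3LYP-D3(BJ)/def2-SVP in the gas phase. The last level assigns it a barrier that comes to 29.8 kcal/mol in electronic energy above the separated molecules at ωB97X-D/def2-TZVP//B3LYP-D3(BJ)/def2-SVP in the gas phase.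

What about the two sides themselves, the ring and the alkyne on the left against the two product molecules on the right? The step has a reaction energy of -54.2 kcal/mol in electronic energy between the separate, relaxed molecules of the two sides at B3LYP-D3(BJ)/def2-SVP in the gas phase. Next in the row stands a reaction energy of -54.6 kcal/mol in electronic energy between the separate, relaxed molecules of the two sides at B3LYP/def2-SVP//B3LYP-D3(BJ)/def2-SVP in the gas phase. The third level assigns a reaction energy of -48.6 kcal/mol in electronic energy between the separate, relaxed molecules of the two sides at M06-2X/6-311+G(d,p)//B3LYP-D3(BJ)/def2-SVP in the gas phase. The last level assigns a reaction energy of -51.1 kcal/mol in electronic energy between the separate, relaxed molecules of the two sides at ωB97X-D/def2-TZVP//B3LYP-D3(BJ)/def2-SVP in the gas phase.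

Now the second question, with the barriers set against the geometry's own level, in the same order as before. In electronic energy in the gas phase, the change from B3LYP-D3(BJ)/def2-SVP to B3LYP/def2-SVP//B3LYP-D3(BJ)/def2-SVP raises the barrier, counted from the separated molecules, by 4.9 kcal/mol. Likewise, in electronic energy in the gas phase, the change from B3LYP-D3(BJ)/def2-SVP to M06-2X/6-311+G(d,p)//B3LYP-D3(BJ)/def2-SVP raises the barrier, counted from the separated molecules, by 10.4 kcal/mol. Finally, in electronic energy in the gas phase, the change from B3LYP-D3(BJ)/def2-SVP to ωB97X-D/def2-TZVP//B3LYP-D3(BJ)/def2-SVP raises the barrier, counted from the separated molecules, by 9.1 kcal/mol.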